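Which bonds change when this nitrile oxide meets cyclobutanone, and how high is the barrier of that step?

Let us begin with the groups on and next to the reacting atoms, as the drawing has them: `CC(=O)[C:2]#[N+:5][O-:6].C1C[C:4](=[O:9])C1>>CC(=O)[C:2]1=[N:5][O:6][C:4]2(CCC2)[O:9]1`. The step drawn here, read from left to right, is a 1,3-dipolar cycloaddition of a nitrile oxide to a carbonyl group.

An acetyl group sits on C2, the carbon end of the nitrile oxide. C2 is triply bonded to N5, which carries a formal positive charge, and N5 is bonded to O6, which carries a formal negative charge. The partner is cyclobutanone, whose carbonyl carbon C4 is double-bonded to O9 and flanked by two methylene groups of its four-membered ring.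

Two bonds form: C2-O9 and O6-C4. At the saddle point the reacting atoms form a ring of five atoms. O9-C4 drops to a single bond. C2-N5 is drawn as a double bond in the product, and the product carries no formal charge on N5 or O6. C4 bears O6 and O9 there, and it is the atom shared by the four-membered ring and the new five-membered ring of the product.

As its zero a barrier has the separated molecules; the structures are the gas-phase ones throughout, and a solvent model is laid on them in single-point calculations; barriers are told in electronic energy, at B3LYP-D3(BJ)/def2-SVP. This step's barrier is 9.8 kcal/mol in the gas phase and 13.8 kcal/mol in a conductor-like polarizable continuum model of acetonitrile: the change of medium shifts the barrier by +4.0 kcal/mol. Looking at all 72 counted steps of this class, the median shift of the barrier is +2.8 kcal/mol; eight of ten lie between +2.3 kcal/mol and +3.5 kcal/mol; this step belongs to those counted and lies above that span. As for a further step of this class, add 2.8 kcal/mol to its barrier in the gas phase to estimate the one in the conductor-like model of acetonitrile; the margin on that is 0.7 kcal/mol, the farthest that the span runs from its median; the margin is as wide as the shift scatters in the class and says nothing of a model's accuracy. This step's barrier by the rule is 9.8 kcal/mol plus 2.8 kcal/mol, which is 12.6 kcal/mol, while the conductor-like model of acetonitrile gives 13.8 kcal/mol, and that leaves 1.2 kcal/mol, outside the margin; without the 2.8 kcal/mol of the rule the gap is 4.0 kcal/mol.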